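Question: in the step `C/[N:7]=[C:4](\C(F)(F)F)[O:5][c:2]1ccc([N+](=O)[O-])cc1>>C[N:7]([C:4](C(F)(F)F)=[O:5])[c:2]1ccc([N+](=O)[O-])cc1`, how far along the path from reactant to product does the saddle point lie, and where does that place the step among those of its class?

Answer: start with the groups on the reacting atoms as drawn. N7 carries a methyl group and stands in a double bond to C4. C4 carries a trifluoromethyl group, and its third neighbour is O5. O5 links C4 to C2, a carbon of a benzene ring. That ring bears a nitro group para to C2, and the two ring positions beside C2 bear hydrogen. The reactant is an aryl imidate, and the product is a tertiary amide whose nitrogen carries the methyl group, the para-nitrophenyl group and the trifluoroacetyl group.

As drawn, from left to right, this step is a Chapman rearrangement.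

Reading across the arrow, both structures hold the same atoms, so the two molecules are isomers. In the reactant, C2 and N7 are joined only through O5 and C4. The para-nitrophenyl group starts on O5 and ends on N7. C2-N7 is the new bond, and C2-O5 breaks. O5-C4 rises to a double bond, and C4-N7 drops to a single bond. One bond therefore forms and one breaks, while the other two bonds between reacting atoms change their order. Counting neighbours gives the same account. O5 has two neighbours in the reactant, C2 and C4, and one in the product, C4. N7 has two neighbours in the reactant, the methyl carbon and C4, and three in the product, where C2 has joined them. C4 keeps O5, N7 and the trifluoromethyl group as neighbours in both structures, and what alters at C4 is which of its two bonds to O5 and N7 is the double one. The methyl group stays on N7 throughout, and the nitro group stays on the ring. The aryl group passes from O5 to N7 with its ring substitution unchanged as drawn.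

At B3LYP-D3(BJ)/def2-SVP in the gas phase: electronic energies, counted from the minimum at the reactant end of the path; a bond's progress is the share made of its change in Wiberg bond order between the path's two ends. The step has a barrier of 40.2 kcal/mol and a reaction energy of -19.5 kcal/mol. The saddle point in numbers: C2-N7 1.82 Å (bond order 0.51) and C2-O5 1.69 Å (bond order 0.58). The 111 steps of its class, computed alike, have a median of 46% for how far the two forming and breaking bonds have come at the saddle point, and eight of ten lie between 45% and 47%; here it is 46% on the mean: this step lies at that median. These steps split at their median reaction energy, -18.7 kcal/mol: the more downhill half has its saddle points at a median of 46%, the other half at 46%: within a point of each other: in this class the two halves do not part; this step is of the more downhill half. Taken class by class, 116 classes computed alike: the classes' saddle points lie at a median of 27% in the third with the most downhill median reaction energies (-107.7 kcal/mol to -31.9 kcal/mol), 40% in the middle third, 51% in the third at the uphill end (-6.0 kcal/mol to +37.8 kcal/mol); this step's class, at -18.7 kcal/mol, belongs to the middle third; for related steps textbooks know this direction, the more downhill the earlier the saddle point, as the Hammond postulate. A next step of this step's class has one point to allow for around the class's median: eight of ten or more of its steps keep within that.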